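`C=CC[N+:6](=[CH2:5])[O-:9].C[C:8](C(F)(F)F)=[CH2:3]`

Which bonds have to be made and broken among C3, C5, N6, C8 and O9 in `C=CC[N+:6](=[CH2:5])[O-:9].C[C:8](C(F)(F)F)=[CH2:3]>>C=CC[N:6]1[CH2:5][CH2:3][C@:8](C)(C(F)(F)F)[O:9]1`?

As drawn, from left to right, this step is a 1,3-dipolar cycloaddition of a nitrone to an alkene.

What are the two molecules? The nitrone `C=CC[N+:6](=[CH2:5])[O-:9]` has N6 with a positive formal charge, double-bonded to the methylene carbon C5, singly bonded to O9 with its negative formal charge, and carrying an allyl group. The alkene `[CH2:3]=[C:8](C)C(F)(F)F` has a methylene end, C3, double-bonded to C8, and C8 bears a methyl group and a trifluoromethyl group.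

Which bonds change as drawn? Two bonds form: C5-C3 and O9-C8. C5-N6 drops to a single bond. C3-C8 drops to a single bond.

What does the product look like? In `C=CC[N:6]1[CH2:5][CH2:3][C@:8](C)(C(F)(F)F)[O:9]1` a five-membered ring runs through N6, C5, C3, C8 and O9, with both formal charges gone, and C8 is drawn with a defined configuration.

Which arrangement does the transition state have? It is exo, with the methyl group as the reference group.

As its zero a barrier has the separated molecules; every structure stays as optimised in the gas phase; a solvent model changes the energy alone; the barriers told here are electronic energies, all at B3LYP-D3(BJ)/def2-SVP. For this step the calculation gives a barrier of 5.3 kcal/mol in a conductor-like polarizable continuum model of acetonitrile and of 4.2 kcal/mol in the SMD (solvation model based on density) continuum model of acetonitrile: the change of model shifts the barrier by -1.1 kcal/mol. In the class as counted, 513 steps, the median shift of the barrier is -0.6 kcal/mol; eight of ten lie between -1.0 kcal/mol and -0.1 kcal/mol; this step, itself counted, lies below that span. As for a further step of this class, the estimate of the barrier in the SMD model of acetonitrile is the value in the conductor-like model of acetonitrile less 0.6 kcal/mol, the margin being 0.5 kcal/mol (so far does the span reach from its median); that margin is on the change of model alone; more than half of the median shift is margin here (0.5 kcal/mol of 0.6 kcal/mol): the direction carries to a further step, the size much less so. Taking this step as the case, 5.3 kcal/mol less 0.6 kcal/mol is 4.7 kcal/mol; computed in the SMD model of acetonitrile, the barrier is 4.2 kcal/mol, so that 0.5 kcal/mol lies between the two, inside the margin; without the 0.6 kcal/mol of the rule the gap is 1.1 kcal/mol; the margin goes by the span's longer side, so a step past the end that lies nearer the median may still be inside it.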